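Take this molecule: `CC(C)[N:6]1[CH2:2][CH2:4][CH2:5][CH2:1][C@H:7]1[CH2:3]CNC(=O)C(=O)Nc1ccc(Cl)c(F)c1`.

Coordinates and energies were computed with OrbMol v2 (a neural network potential).

Start at the aryl end, a benzene ring carrying chlorine and fluorine on neighbouring carbons. It is bonded through an amide nitrogen to an oxalamide, two carbonyl carbons joined to each other. Past the second amide nitrogen come a methylene and then C3, which is bonded to C7 of a six-membered ring. That ring holds N6, which carries an isopropyl group, and runs on through C2, C4, C5 and C1 back to C7.

No bond forms or breaks: this is a piperidine ring moving out of its chair.

The moving part is that ring, C2-C4-C5-C1-C7-N6. C3 on C7 is equatorial in the starting chair. The two minima are a chair and a twist-boat.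

The forecaster began from the plain saturated six-membered ring and its familiar cost for leaving the chair. Putting N6 in place of a carbon was taken to soften the ring torsions a little, the carbon–nitrogen bonds being shorter and N6 being able to invert or flatten. The isopropyl group on N6 and the side chain at C7 looked like the real issue: with both probably equatorial in the chair, they sat gauche and pushed the starting energy up. The forecaster reasoned that the twist-boat could open the torsion between them and relieve part of that crowding, bringing it nearer the chair than in the parent ring. The near-eclipsed bonds of the transition region were placed around C2-C4-C5-C1, away from the crowded edge, so the barrier was judged to fall by less than the end state, and the isopropyl group was thought likely to rotate. The far chain was written off as a spectator, its amide hydrogen perhaps touching the lone pair on N6 in both forms with little net effect.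

The potential imitates ωB97M-V/def2-TZVPD.

Now to the numbers for this ring.

Numbers mean gas-phase electronic energy, measured from the starting form.

The ring makes a climb of 8.0 kcal/mol to the saddle point.

One initial conformer stands behind the barrier.

Counted from the start, the final form is 4.0 kcal/mol higher. That leaves a barrier of 4.0 kcal/mol for the way back. In the chair the sum of the three bond angles at N6 is about 345°, at the transition state 345°, in the twist-boat about 350°. In the chair the total pucker of the ring is 0.55 Å, at the transition state 0.56 Å, in the twist-boat 0.73 Å. For the barrier the forecast was 10.5 kcal/mol, 2.5 kcal/mol too high. The guess of 4.5 kcal/mol for the end minus the start came out 0.5 kcal/mol too high.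

Other ways out of this chair, and the other chair, were not computed.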